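`C[N+:4](C)(C)[N-:6][C:7](=[O:8])[c:1]1cc(F)cc(F)c1`

Note to self: read the drawing before anything else. N4 carries three methyl groups and a formal plus charge. It is bonded to N6, which carries a formal minus charge and has C7 as its only other partner. C7 is the acyl carbon, double-bonded to O8 and single-bonded to C1. C1 is a carbon of a benzene ring with a fluorine on each of the two positions meta to it, and the two ring carbons ortho to it carry hydrogen. The step as drawn: `C[N+:4](C)(C)[N-:6][C:7](=[O:8])[c:1]1cc(F)cc(F)c1>>C[N:4](C)C.Fc1cc(F)c[c:1]([N:6]=[C:7]=[O:8])c1`. As drawn, from left to right, this step is a Curtius-type rearrangement of an N-acyl aminimide, the carbon group passing from the acyl carbon to nitrogen as the tertiary amine leaves.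

The left side is one molecule, `C[N+:4](C)(C)[N-:6][C:7](=[O:8])[c:1]1cc(F)cc(F)c1`, neutral overall, with its two opposite formal charges on adjacent nitrogens. The right side is two molecules. One is trimethylamine, `C[N:4](C)C`: N4 with its three methyl groups, now an uncharged amine. The other is the aryl isocyanate `[O:8]=[C:7]=[N:6][c:1]1cc(F)cc(F)c1`, where the chain runs from the ring through C1, N6 and C7 to O8, and N6 is uncharged as well. New on the product side is C1-N6, a bond from the ring carbon straight to nitrogen. Gone are C1-C7, which tied the ring to the acyl carbon, and N6-N4, the link between the two nitrogens. C7-N6, a single bond in the reactant as drawn, rises to a double bond in the isocyanate.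

The energies are electronic, in the gas phase; one set of geometries, optimised at B3LYP-D3(BJ)/def2-SVP, serves both levels; by reaction energy is meant the difference between the separate, relaxed molecules of the two sides. At B3LYP-D3(BJ)/def2-SVP this step's reaction energy is -16.6 kcal/mol; at ωB97M-V/def2-TZVP it is -13.5 kcal/mol, a shift of +3.1 kcal/mol. For this class (33 counted steps), the median shift is +3.1 kcal/mol and eight of ten fall between +2.3 kcal/mol and +3.3 kcal/mol; among those counted, this step lies inside that span. Given a further step of the class, add 3.1 kcal/mol to the value at B3LYP-D3(BJ)/def2-SVP, and the result estimates that step's reaction energy at ωB97M-V/def2-TZVP, usually to within 0.8 kcal/mol (how far that span reaches from its median); what the margin covers is the shift's spread among the counted steps, not the error of either level. Worked on this step, -16.6 kcal/mol plus 3.1 kcal/mol makes -13.5 kcal/mol: the value at ωB97M-V/def2-TZVP, to the tenth; the rule aside, 3.1 kcal/mol separates the value at B3LYP-D3(BJ)/def2-SVP from the value at ωB97M-V/def2-TZVP.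

How often such an estimate holds was counted on some computed cases of the class; for further cases it may hold less often.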